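`C/[CH:1]=[CH:3]\N.C=[C:8](C)[O:7]C`

The ring to keep your eye on has four atoms, C1, C3, O7 and C8, and it belongs to the saddle point of `C/[CH:1]=[CH:3]\N.C=[C:8](C)[O:7]C>>C=[C:8](C)[CH:1](C)[CH:3](N)[O:7]C`. Read the two sides as you would read any scheme on a group meeting slide. The partner `C/[CH:1]=[CH:3]\N` is an alkene with a methyl group on C1 and an amino group on C3. The other partner, `C=[C:8](C)[O:7]C`, has a methylene end on its double bond, and its C8 carries a methyl group and O7, which holds a second methyl group. In the product `C=[C:8](C)[CH:1](C)[CH:3](N)[O:7]C`, C8 keeps its methylene and its methyl group, but it is now bonded to C1, and O7 with its methyl group is bonded to C3. So the bookkeeping is short: C8-C1 forms, O7-C3 forms, C8-O7 breaks, and C3-C1 drops to a single bond, all in the same step.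

The saddle point and the minima on both sides were optimised at B3LYP-D3(BJ)/def2-SVP, and every other level here is a single point on those geometries. Anyone planning around this step has two things to ask. How high is the barrier? And how far does that figure differ when the same structures are taken to another level? What follows is electronic energy at B3LYP-D3(BJ)/def2-SVP in the gas phase wherever nothing else is named, with each barrier counted from the separated molecules.

Take the differences in hand before any barrier itself. Start with the level that keeps the basis set of the geometry's own level: going from B3LYP-D3(BJ)/def2-SVP to B3LYP/def2-SVP//B3LYP-D3(BJ)/def2-SVP, in electronic energy in the gas phase, raises the barrier, counted from the separated molecules, by 8.2 kcal/mol. Next comes a level with another functional and another basis set: going from B3LYP-D3(BJ)/def2-SVP to M06-2X/def2-TZVP//B3LYP-D3(BJ)/def2-SVP, in electronic energy in the gas phase, raises the barrier, counted from the separated molecules, by 7.9 kcal/mol. The third level keeps that second basis set and changes the functional once again: going from B3LYP-D3(BJ)/def2-SVP to ωB97M-V/def2-TZVP//B3LYP-D3(BJ)/def2-SVP, in electronic energy in the gas phase, raises the barrier, counted from the separated molecules, by 4.2 kcal/mol.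

Now the barriers themselves, in the same order. The step starts out with a 51.5 kcal/mol barrier in electronic energy above the separated molecules at B3LYP-D3(BJ)/def2-SVP in the gas phase. The first single point gives it a 59.7 kcal/mol barrier in electronic energy above the separated molecules at B3LYP/def2-SVP//B3LYP-D3(BJ)/def2-SVP in the gas phase. The second single point gives it a 59.4 kcal/mol barrier in electronic energy above the separated molecules at M06-2X/def2-TZVP//B3LYP-D3(BJ)/def2-SVP in the gas phase. The third single point leaves the chemist with a 55.7 kcal/mol barrier in electronic energy above the separated molecules at ωB97M-V/def2-TZVP//B3LYP-D3(BJ)/def2-SVP in the gas phase.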